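How does the acetyl group of `CC/[C:1](=[N:8]\C)[O:5][C:9](C)=O` pass from O5 to N8 to give `CCC(=O)N(C)C(C)=O`, how high is the barrier of that step, and what does its transition state look like?

The forecaster thought of an intramolecular acyl transfer from oxygen to nitrogen. The structures as drawn show what has to happen. C1 carries the ethyl group, a double bond to N8 and a single bond to O5. N8 carries a methyl group, and O5 carries the acetyl group, whose carbonyl carbon is C9. In the step N8-C9 forms and O5-C9 breaks. C1-N8 drops to a single bond, and C1-O5 rises to a double bond. The ethyl group on C1 and the methyl groups on N8 and C9 stay where they are.

The forecaster pictured the lone pair of the imine nitrogen attacking C9 while O5 was expelled. It reasoned that the two changing bonds at C9 would close a ring of C1, N8, C9 and O5 at the transition state. Such a cyclic shift was thought to cost energy, and the forecaster reasoned that the lone pair would have to attack from an unfavourable direction. Against this the forecaster argued that the reactant should already hold the lone pair of N8 on the same side as O5 across the carbon-nitrogen double bond. The forecaster argued as well that the product imide should be considerably more stable than the reactant imidate. The forecaster assumed that the ethyl group and the methyl group on C9 would be spectators. The forecaster expected a single concerted transition state, with a barrier that weighed those costs against those gains. The forecaster expected C9 to stand roughly midway between the two heteroatoms, with N8-C9 a little longer than O5-C9. The forecaster judged the transition state central overall.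

Now the calculation. The optimised saddle point has a single imaginary frequency of 362i cm-1. Both bonds at C9 take part in that mode: N8-C9 makes up 44% of the stretching of the two forming and breaking bonds in the imaginary mode, and O5-C9 makes up 56% of the stretching of the two forming and breaking bonds in the imaginary mode.

How long is the new bond to nitrogen at this point? The optimised structure has N8-C9 measuring 1.90 Å at the transition state. The forecast of 1.95 Å for N8-C9 is 0.05 Å longer than the calculated value and counts as a hit. For comparison, the calculation has N8-C9 measuring 1.43 Å at the product end of the path.

How long is the bond to oxygen? The other bond at C9 comes with O5-C9 measuring 1.38 Å at the reactant end of the path and O5-C9 measuring 1.75 Å at the transition state. The forecast of 1.85 Å for O5-C9 is 0.10 Å longer than the calculated value and counts as a hit.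

The next measure comes from the electrons. The bond orders are of Wiberg's kind, in the IAO basis and the charges are IAO charges, at B3LYP-D3(BJ)/def2-SVP. The two bonds at C9 show N8-C9 with a bond order of 0.43 at the transition state and O5-C9 with a bond order of 0.49. Around C1 the calculation has C1-O5 with a bond order of 1.28 and C1-N8 with a bond order of 1.56. Nitrogen shows N8 with a charge of -0.32 e at the reactant end of the path and N8 with a charge of -0.28 e at the transition state. For the oxygen that loses the acetyl group, the values are O5 with a charge of -0.33 e at the reactant end of the path and O5 with a charge of -0.44 e at the transition state. The acyl carbon carries C9 with a charge of 0.53 e at the reactant end of the path and C9 with a charge of 0.51 e at the transition state. N8-C9 has made 39% of its change in bond order, and O5-C9 has made 51% of its change in bond order. On average the two forming and breaking bonds stand at 45% of their change in bond order, and the calculation adds a synchronicity of 0.87 at the transition state. As to the look of the transition state, the blind forecast that the transition state would be central holds: the transition state is central.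

The last question is what the step costs in energy. Energies are given in electronic energy with zero-point energy at ωB97M-V/def2-TZVP//B3LYP-D3(BJ)/def2-SVP in the gas phase, unless something else is named, and a barrier is counted from the reactant at its lowest located minimum. For the step as a whole the calculation gives a reaction energy of -16.1 kcal/mol in electronic energy with zero-point energy between the separate, relaxed molecules of the two sides at ωB97M-V/def2-TZVP//B3LYP-D3(BJ)/def2-SVP in the gas phase. The climb to the transition state comes out as a barrier of 19.0 kcal/mol in electronic energy with zero-point energy above the reactant at its lowest located minimum at ωB97M-V/def2-TZVP//B3LYP-D3(BJ)/def2-SVP in the gas phase. The blind forecast of 30.0 kcal/mol for the barrier in electronic energy with zero-point energy above the reactant at its lowest located minimum at ωB97M-V/def2-TZVP//B3LYP-D3(BJ)/def2-SVP in the gas phase lies 11.0 kcal/mol over the calculated value.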